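The question is which bonds change in the step `C=[C:6]=[CH:2][CH2:9][CH2:1][CH:3]=[CH2:5]>>C=[C:6]([CH:2]=[CH2:9])[CH2:5][CH:3]=[CH2:1]` and how high its barrier is. C6 is the central carbon of an allene unit: one double bond goes to an unlabelled methylene end, the other to C2. C2 bears one hydrogen and a single bond to the methylene carbon C9. C9 is bonded to another methylene carbon, C1, and C1 to C3, the inner carbon of a vinyl group whose terminal methylene carbon is C5. Read along the chain, the six labelled carbons run C6, C2, C9, C1, C3, C5, and the bonds between them run double, single, single, single, double. C9-C1 stands in the middle of this chain and joins the two saturated carbons. The chain ends, C6 and C5, are both unsaturated carbons, and the product has them bonded to each other. C6-C5 forms, and C9-C1 breaks. One bond thus forms and one breaks, and the double bonds shift along the chain: C2-C9 rises to a double bond, C1-C3 rises to a double bond, C6-C2 drops to a single bond and C3-C5 drops to a single bond. At the transition state the six reacting atoms form a ring with a chair shape. No formal charge appears on either side, and each labelled carbon keeps its hydrogens, so no bond to hydrogen changes. The allene unit is gone in the product: C6 has three carbon neighbours, namely the unlabelled methylene end, still doubly bonded, then C2 and C5. C2 and C9 make up a new vinyl group on C6, and C5 is now a methylene carbon linking C6 to a second vinyl group made of C3 and C1. The step is thus a Cope rearrangement in which one of the two double bonds belongs to the allene unit.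

Each number in a solvent rests on single points at the gas-phase geometries, in electronic energy at B3LYP-D3(BJ)/def2-SVP, and is set against the gas phase; the barrier is counted from the minimum at the reactant end of the path; up to 0.5 kcal/mol counts as about the same. The calculation gives a barrier of 29.7 kcal/mol in the gas phase. With the conductor-like model, acetonitrile raises the barrier by 0.3 kcal/mol; toluene raises it by 0.1 kcal/mol: both count as about the same as in the gas phase. With SMD, acetonitrile lowers the barrier by 0.3 kcal/mol; toluene lowers it by 0.4 kcal/mol: both count as about the same as in the gas phase. For acetonitrile SMD leaves the barrier 0.6 kcal/mol below the conductor-like model's, the larger of the two gaps between the models. The charges are IAO charges. The labelled atoms are the six carbons C6, C2, C9, C1, C3 and C5 of the chain as drawn: C6-C5 forms, C9-C1 breaks, C2-C9 and C1-C3 rise to double bonds, and C6-C2 and C3-C5 drop to single bonds. At the transition state the labelled atoms bear about as much charge, signs aside, as at the reactant end of the path. In every 100 steps computed alike whose labelled atoms bear about as much charge, signs aside, at the transition state, acetonitrile in the conductor-like model lowers the barrier in 51, raises it in 16 and leaves it about the same in 33: this step belongs to the 33 with about the same barrier; in SMD acetonitrile leaves this step's barrier about the same.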